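Look at the groups on the reacting atoms in this drawing, a propyl and an ethyl group on one ring carbon and a carbonyl oxygen on another: `CCC[C@:3]1(CC)[CH2:1][C:4](=O)[O:6]1>>CCC[C:3](CC)=[O:6].O=[C:4]=[CH2:1]`. The step drawn here, read from left to right, is a [2+2] cycloreversion of a beta-lactone to a ketene and a carbonyl compound.

What are you looking at on the left? The reactant `CCC[C@:3]1(CC)[CH2:1][C:4](=O)[O:6]1` is a beta-lactone, a ring of four atoms: C3, C1, C4 and O6 in that order, with O6 joined back to C3. C3 carries the propyl group, the ethyl group, C1 and O6, and the drawing gives it a defined configuration. C1 is a methylene carbon, with its two hydrogens and its bonds to C3 and C4. C4 is the carbonyl carbon, with a double bond to the oxygen outside the ring and single bonds to C1 and O6. O6 is the ring oxygen, linking C3 to C4, so the ring contains an ester group.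

Which bonds must change? Two bonds break, C1-C3 and O6-C4, and these two ring bonds share no atom. What is new on the right? There are two separate molecules. In the ketene `O=[C:4]=[CH2:1]`, C1-C4 rises to a double bond, so C4 now bears two double bonds, one to C1 and one to its oxygen, while C1 keeps its two hydrogens. In the ketone `CCC[C:3](CC)=[O:6]`, C3-O6 rises to a double bond, so C3 now bears a carbonyl oxygen beside the propyl and ethyl groups, and its stereocentre is gone.

Geometries from B3LYP-D3(BJ)/def2-SVP; on them electronic energies in the gas phase, barriers from the reactant at its lowest located minimum. The barrier of this step: 51.0 kcal/mol at B3LYP-D3(BJ)/def2-SVP; 55.7 kcal/mol at ωB97M-V/def2-TZVP; the move, +4.7 kcal/mol. For that change the class's median is +5.4 kcal/mol over 161 steps computed alike; eight of ten lie between +3.5 kcal/mol and +7.9 kcal/mol; this step lies inside that span. A next step of this class computed alike: its barrier at B3LYP-D3(BJ)/def2-SVP plus the class's median, give or take 2.5 kcal/mol, is what to expect at ωB97M-V/def2-TZVP: it held in eight of ten or more of these steps. Tried on this step: 56.4 kcal/mol expected, 55.7 kcal/mol found at ωB97M-V/def2-TZVP: off by 0.7 kcal/mol, inside the allowance.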